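`C[C:1](C)=[N:3][N:5]=[CH2:6]`

Four atoms, C1, N3, N5 and C6, form the ring of reacting atoms at the saddle point of `C[C:1](C)=[N:3][N:5]=[CH2:6]>>C[C:1]1(C)[N:3]=[N:5][CH2:6]1`. In the reactant `[CH2:6]=[N:5][N:3]=[C:1](C)C` these atoms stand in an open chain. C1 carries two methyl groups and is doubly bonded to N3. A single bond joins N3 to N5, and N5 is doubly bonded to the methylene carbon C6. The two ends of the chain, C1 and C6, are unbonded. In the product `C[C:1]1(C)[CH2:6][N:5]=[N:3]1` the chain is closed. C1-C6 forms as the one new bond. C1-N3 drops to a single bond. N3-N5 rises to a double bond. C6-N5 drops to a single bond. Two double bonds are given up, one double bond and one single bond are made, and every atom that takes part lies within the chain itself.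

The saddle point and the minima on both sides of it were optimised at B3LYP-D3(BJ)/def2-SVP; each other level is a single point on those geometries. As for the convention, unless something else is named, an energy here is an electronic energy at B3LYP-D3(BJ)/def2-SVP in the gas phase, and a barrier is counted from the minimum at the reactant end of the path.

Two questions are open. How does the barrier respond when the level is changed while the geometries stay as they are? And how high is the barrier at each level?

The shifts come before the barriers. The level that shares the basis set of the optimisation is taken at the start: in electronic energy in the gas phase, the change from B3LYP-D3(BJ)/def2-SVP to B3LYP/def2-SVP//B3LYP-D3(BJ)/def2-SVP moves the barrier, counted from the minimum at the reactant end of the path, by 0.9 kcal/mol, which counts as about the same. Then comes the change to a different functional and basis set: in electronic energy in the gas phase, the change from B3LYP-D3(BJ)/def2-SVP to M06-2X/def2-TZVP//B3LYP-D3(BJ)/def2-SVP moves the barrier, counted from the minimum at the reactant end of the path, by 0.7 kcal/mol, which counts as about the same. For the remaining level, in electronic energy in the gas phase, the change from B3LYP-D3(BJ)/def2-SVP to ωB97M-V/def2-TZVP//B3LYP-D3(BJ)/def2-SVP lowers the barrier, counted from the minimum at the reactant end of the path, by 2.7 kcal/mol.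

The barriers themselves are taken in the same order of levels. For the closure of the chain the calculation gives a barrier in electronic energy above the minimum at the reactant end of the path at B3LYP-D3(BJ)/def2-SVP in the gas phase that comes to 52.1 kcal/mol. The next calculation gives a barrier in electronic energy above the minimum at the reactant end of the path at B3LYP/def2-SVP//B3LYP-D3(BJ)/def2-SVP in the gas phase that comes to 53.0 kcal/mol. The third calculation gives a barrier in electronic energy above the minimum at the reactant end of the path at M06-2X/def2-TZVP//B3LYP-D3(BJ)/def2-SVP in the gas phase that comes to 51.4 kcal/mol. The fourth calculation gives a barrier in electronic energy above the minimum at the reactant end of the path at ωB97M-V/def2-TZVP//B3LYP-D3(BJ)/def2-SVP in the gas phase that comes to 49.4 kcal/mol.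

The remaining question is where the closed product lies relative to the open chain. For this step the calculation gives a 16.4 kcal/mol reaction energy in electronic energy between the minima at the two ends of the path at B3LYP-D3(BJ)/def2-SVP in the gas phase. The next calculation gives a 17.3 kcal/mol reaction energy in electronic energy between the minima at the two ends of the path at B3LYP/def2-SVP//B3LYP-D3(BJ)/def2-SVP in the gas phase. The third calculation gives a 12.3 kcal/mol reaction energy in electronic energy between the minima at the two ends of the path at M06-2X/def2-TZVP//B3LYP-D3(BJ)/def2-SVP in the gas phase. The fourth calculation gives a 10.0 kcal/mol reaction energy in electronic energy between the minima at the two ends of the path at ωB97M-V/def2-TZVP//B3LYP-D3(BJ)/def2-SVP in the gas phase.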